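Read the two rings first. `CC(C)(C)O[C:9]1=[C:3](Cl)[C:2](=[O:10])[C:7](=[O:5])[O:1]1` and `[O:5]=[C:7]1[O:1][C:9](c2ccc(F)cc2)=[C:3](Cl)[C:2]1=[O:10]` are both five-membered rings of O1, C9, C3, C2 and C7, with a chlorine on C3, a carbonyl oxygen O10 on C2 and a carbonyl oxygen O5 on C7. One group differs, and it sits on C9: tert-butoxy, attached through its oxygen, in one member, and 4-fluorophenyl, attached through a ring carbon, in the other. C9 carries O1 and the double bond to C3, and both of those bonds change in the step, so the group stands right on a reacting atom. For the tert-butoxy member the step is `CC(C)(C)O[C:9]1=[C:3](Cl)[C:2](=[O:10])[C:7](=[O:5])[O:1]1>>CC(C)(C)O[C:9]([C:3](Cl)=[C:2]=[O:10])=[O:1].[C-:7]#[O+:5]`. Two bonds break: O1-C7 and C7-C2. C7 leaves with O5 as carbon monoxide, and C7-O5 rises to a triple bond. In the open chain that remains, O1-C9 rises to a double bond, C3-C9 drops to a single bond and C2-C3 rises to a double bond. C9 ends as an ester carbonyl carbon in the tert-butoxy member and as a ketone carbonyl carbon in the 4-fluorophenyl member.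

The forecaster reasoned that tert-butoxy on C9 would feed lone-pair density into the carbonyl developing there. It reasoned that this donation would grow stronger along the path. The forecaster thought the 4-fluorophenyl group would sacrifice part of its conjugation with the C3-C9 double bond, and it expected only a weaker conjugation of aryl ketone with ketene in return. The forecaster concluded that the aryl group would stabilize the reactant somewhat more than the transition state, and that the alkoxy group would do the opposite. The forecaster expected the tert-butoxy member to have the lower barrier, and it expected a moderate margin between the two members.

Unless something else is named, an energy here is an electronic energy at ωB97M-V/def2-TZVP on geometries from B3LYP-D3(BJ)/def2-SVP in the gas phase, and a barrier is counted from the reactant at its lowest located minimum. On the ordering of the two members, the blind forecast that the tert-butoxy member would have the lower barrier holds: the barrier in electronic energy above the reactant at its lowest located minimum at ωB97M-V/def2-TZVP//B3LYP-D3(BJ)/def2-SVP in the gas phase for the 4-fluorophenyl member, 33.0 kcal/mol, is higher than that for the tert-butoxy member, 20.9 kcal/mol. The blind forecast of 3.0 kcal/mol for the gap by which the tert-butoxy member would lie below the other, both barriers taken in electronic energy above the reactant at its lowest located minimum at ωB97M-V/def2-TZVP//B3LYP-D3(BJ)/def2-SVP in the gas phase, came out 9.1 kcal/mol too small. With tert-butoxy on C9 in place of 4-fluorophenyl, the barrier in electronic energy above the reactant at its lowest located minimum at ωB97M-V/def2-TZVP//B3LYP-D3(BJ)/def2-SVP in the gas phase of the tert-butoxy member lies 12.1 kcal/mol below that of the 4-fluorophenyl member.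

Now the transition states themselves. For these, by bond order is meant the Wiberg bond order in the IAO basis, by charge the IAO charge, at B3LYP-D3(BJ)/def2-SVP. The transition state is late in both members.

O1 sits directly on C9. The next bond to ask about is O1-C7. The share of its change in bond order that O1-C7 has made at the transition state of the 4-fluorophenyl member, 82%, and that at the transition state of the tert-butoxy member, 79%, are about the same. C2 stands two bonds from C9, and C7-C2 is the other bond that breaks. The share of its change in bond order that C7-C2 has made at the transition state of the 4-fluorophenyl member, 66%, is larger than that at the transition state of the tert-butoxy member, 58%. Inside each member the two bonds compare like this: at the transition state of the 4-fluorophenyl member, O1-C7 is further along than C7-C2, and at the transition state of the tert-butoxy member, C7-C2 is less advanced than O1-C7.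

Where each member ends is a separate question. The reaction energy in electronic energy between the separate, relaxed molecules of the two sides at ωB97M-V/def2-TZVP//B3LYP-D3(BJ)/def2-SVP in the gas phase for the tert-butoxy member, 7.3 kcal/mol, is lower than that for the 4-fluorophenyl member, 20.5 kcal/mol.

Now the charges on the atoms of the breaking bonds, with the two carbons to start with. The charge on C7 at the transition state of the 4-fluorophenyl member, 0.26 e, is more negative than that at the transition state of the tert-butoxy member, 0.29 e, and the charge on C2 at the transition state of the tert-butoxy member, 0.40 e, is more negative than that at the transition state of the 4-fluorophenyl member, 0.43 e. The ring oxygen bonded to C9 comes next. The charge on O1 at the transition state of the 4-fluorophenyl member, -0.42 e, is more positive than that at the transition state of the tert-butoxy member, -0.46 e.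

Does the charge on O1 go along with the barrier here?

In this pair the lower barrier in electronic energy above the reactant at its lowest located minimum at ωB97M-V/def2-TZVP//B3LYP-D3(BJ)/def2-SVP in the gas phase goes with the more negative charge on O1 at the transition state.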